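Look at the reaction as drawn: `O=C1O[C@@H](Cc2ccccc2)C[C:6]1=[CH2:7].C1CC[CH:4]CC1>>O=C1O[C@@H](Cc2ccccc2)C[C:6]1[CH2:7][CH:4]1CCCCC1`. Start with the substrate. Its ring has five atoms, and the benzyl group stands on the carbon next to the ring oxygen. C6 is a member of that ring, bonded directly to the carbon of the carbonyl group. C7 is the methylene carbon, double-bonded to C6 and bearing only hydrogens besides. And the other partner? C4 is the radical carbon of the cyclohexyl radical, and it carries one hydrogen.

As drawn, the step is an addition of a carbon radical to the methylene end of an alkene that bears a carbonyl group.

Which bonds change? C7-C4 forms as a new bond, and C7-C6 drops to a single bond. No bond breaks as drawn. In the product, the radical centre is C6, right beside the carbonyl group.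

That leaves you three questions. How far apart are C7 and C4 at the transition state? How long is C7-C6 there? And how high is the climb?

Take the new bond. You find C7-C4 at 2.35 Å at the transition state, beside C7-C4 at 1.55 Å at the product end of the path.

Now the old double bond. The optimised structures have C7-C6 at 1.32 Å at the reactant end of the path, C7-C6 at 1.35 Å at the transition state and C7-C6 at 1.48 Å at the product end of the path.

On to the energies. Here, gas-phase free energy (298 K, 1 atm, low modes after Grimme) is meant, and barriers count from the complex of the two partners, where nothing else is named. Geometries and energies come from OrbMol v2, a neural network potential.

So how high is the climb? The calculation finds a barrier of 5.0 kcal/mol. Only one starting conformer was followed.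

And where does the step finish? It comes out with a reaction energy of -23.9 kcal/mol, between the minima at the two ends of the path. The potential was fitted to reproduce ωB97M-V/def2-TZVPD.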